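Here is the reaction, `CC(=O)O[C:1]1=[CH:8][C@:2](C)([C:9](C)=O)[CH:6]=[CH:5]1>>CC(=O)O[C:1]1=[CH:5][C@@H:6]([C:9](C)=O)[C:2](C)=[CH:8]1`: which bonds change in this step, and how high is its barrier?

Start with the two bonds at stake: C9-C6 forms and C9-C2 breaks. The step drawn here, read from left to right, is a [1,5]-sigmatropic shift of an acyl group around a cyclopentadiene ring.

Now look at the reactant. It has a five-membered carbon ring, a cyclopentadiene, with C1, C8, C2, C6 and C5 in that order around it. C2 is the one ring atom with four single bonds. It carries a methyl group and an acetyl group, and it has no hydrogen. C9 is the carbonyl carbon of that acetyl group, and it is the atom that changes partner. The ring neighbours of C2 are C8 and C6, and each of them bears one hydrogen. The ring double bonds of the reactant are C1-C8 and C6-C5, and the single bond C5-C1 joins them. C5 bears one hydrogen. C1 bears an acetoxy group, attached through its ester oxygen, and the bonds of that group stay as drawn.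

The acetyl group passes from C2 to its ring neighbour C6, and the methyl group stays on C2. The ring double bonds change places as well: C6-C5 drops to a single bond, C5-C1 rises to a double bond, C1-C8 drops to a single bond, and C2-C8 rises to a double bond. The five ring atoms stay joined in the same order. In the product, C6 is the ring atom with four single bonds, and it bears a hydrogen and the acetyl group, while C2 bears the methyl group alone.

Electronic energies in the gas phase, barriers from the reactant at its lowest located minimum; both levels on geometries from B3LYP-D3(BJ)/def2-SVP. 26.9 kcal/mol at B3LYP-D3(BJ)/def2-SVP, 30.1 kcal/mol at ωB97M-V/def2-TZVP: this step's barrier moves by +3.2 kcal/mol between the two. The class's own record, 136 steps computed alike: a median move of +2.2 kcal/mol, eight of ten from 0.0 kcal/mol to +3.3 kcal/mol: this step lies inside that span. The barrier at B3LYP-D3(BJ)/def2-SVP with the class's median added came within 2.2 kcal/mol of the barrier at ωB97M-V/def2-TZVP in eight of ten or more of these steps: allow for as much on a next step of the class. For this step the sum is 29.1 kcal/mol and the barrier at ωB97M-V/def2-TZVP 30.1 kcal/mol: 1.0 kcal/mol apart, within the allowance; taken as it is, the barrier at B3LYP-D3(BJ)/def2-SVP misses that at ωB97M-V/def2-TZVP by 3.2 kcal/mol; this step is itself among the 136 steps counted.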